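Which bonds change in the step `C[C:9](=[O:5])/[CH:8]=[CH:2]\[O:4][C:7](=O)c1cccc(Cl)c1>>C/[C:9]([O:5][C:7](=O)c1cccc(Cl)c1)=[CH:8]/[CH:2]=[O:4]`, and how high is its barrier?

C9 carries a methyl group and is the carbonyl carbon of a ketone, with O5 as its oxygen. Next to it stands C8, which bears one hydrogen and is joined by a double bond to C2. C2 bears one hydrogen and O4, and O4 is the ester oxygen that links this chain to C7. C7 is the acyl carbon: it carries its own carbonyl oxygen, which has no label, and a benzene ring with a chlorine in the meta position. Across C8-C2, C9 and O4 are drawn on the same side.

The step drawn here, read from left to right, is a 1,5-shift of an acyl group between the two oxygens of an enol ester of a 1,3-dicarbonyl compound.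

At C7 one bond to oxygen is exchanged for another: O5-C7 forms and O4-C7 breaks. The other four changes lie in the chain of five atoms O5, C9, C8, C2 and O4. O5-C9 drops to a single bond, C9-C8 rises to a double bond, C8-C2 drops to a single bond, and C2-O4 rises to a double bond. The methyl group, the two hydrogens, the unlabelled carbonyl oxygen and the chlorinated ring keep the atoms they are drawn on.

The product `C/[C:9](=[CH:8]/[CH:2]=[O:4])[O:5][C:7](=O)c1cccc(Cl)c1` has O5-C7 as its new ester bond and an aldehyde group at C2, with O4 as its oxygen. C9 now bears the methyl group and O5, and its double bond runs to C8. Across C9-C8, O5 and C2 are drawn on the same side.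

In this class one molecule passes through the saddle point; level, geometries and harmonic frequencies: B3LYP-D3(BJ)/def2-SVP, gas phase; both barriers count from the reactant at its lowest located minimum. The energy that vibrations keep at absolute zero, the zero-point energy, differs between starting point and saddle point: that difference is added. The barrier goes from 18.9 kcal/mol in electronic energy to 17.9 kcal/mol with zero-point energy: by -1.0 kcal/mol. Over 213 counted reactions of the class: a median of -0.5 kcal/mol, -0.9 kcal/mol to -0.3 kcal/mol for four in five. For a further reaction of the class: its electronic barrier less 0.5 kcal/mol, margin 0.4 kcal/mol: enough in at least four of five counted reactions. 18.9 kcal/mol less 0.5 kcal/mol leaves 18.4 kcal/mol; computed: 17.9 kcal/mol; the gap, 0.5 kcal/mol, lies outside the margin.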